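Look at this drawing and nothing else for a moment: `Clc1cccc([C:2]#[N+:4][O-:7])c1.[CH:6]#[CH:9]>>Clc1cccc(-[c:2]2[n:4][o:7][cH:9][cH:6]2)c1`.

The forecaster reasoned that the new five-membered ring should bring a strong reward, and that this reward would still leave a barrier to climb. Before we follow that thought further, let us fix what you are looking at.

The step drawn here, read from left to right, is a 1,3-dipolar cycloaddition of a nitrile oxide to an alkyne.

Partner A is `[O-:7][N+:4]#[C:2]c1cccc(Cl)c1`, which bears C2, N4 and O7, and partner B is `[CH:6]#[CH:9]`, which bears C6 and C9.

Read the drawing with me. C2-C6 forms and O7-C9 forms, and the ring closes through C2, N4, O7, C9 and C6. The chlorine stands on the benzene ring attached to C2.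

So how high should the climb be? The forecaster thought of partner B as unactivated, with no strong electronic bias to offer. It argued that both linear partners would have to bend and that this bending would cost energy. It reasoned that the aryl group on C2 should stabilise partner A a little, and that this should push the barrier slightly upward. From these points the forecaster inferred a figure for the barrier.

What about the two new bonds? The forecaster expected the two ends to be close to even, with a slight difference between them. It reasoned that C2-C6 should be a bit more advanced, because the carbon end of partner A should interact more strongly with partner B. It also argued that a carbon-carbon bond should run longer than a carbon-oxygen bond at the same degree of formation. Those thoughts gave it a length for each forming bond.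

And the look of the transition state? The forecaster judged it to be early. It reasoned that the step should be strongly exothermic and that the linear partners should be only modestly bent. It also thought that the forming bonds should be long compared with their product values.

Now turn to the calculation. You are looking for a saddle point, and the calculation locates one with a single imaginary frequency of 437i cm-1. What moves in that mode? C2-C6 makes up 68% of the stretching of the two forming bonds in the imaginary mode, and O7-C9 makes up 32% of the stretching of the two forming bonds in the imaginary mode.

Take the carbon-carbon contact now. The optimised structure has C2-C6 measuring 2.22 Å at the transition state. The forecast of 2.25 Å for C2-C6 proved 0.03 Å too long, which counts as a hit.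

Across the ring, the carbon-oxygen contact comes in with O7-C9 measuring 2.35 Å. The forecast of 2.30 Å for O7-C9 proved 0.05 Å too short, which counts as a hit.

Keep the finished ring in view as well, where you meet C2-C6 measuring 1.43 Å at the product end of the path and O7-C9 measuring 1.34 Å.

How far have the bonds come at the saddle point? You need one definition for that: by bond order is meant the Wiberg bond order in the IAO basis, by charge the IAO charge, at B3LYP-D3(BJ)/def2-SVP. The new contacts stand with C2-C6 with a bond order of 0.27 at the transition state and O7-C9 with a bond order of 0.20. The old bonds appear as N4-O7 with a bond order of 1.44, C2-N4 with a bond order of 2.08 and C6-C9 with a bond order of 2.69. C2-C6 has covered 22% of the way to its product bond order, and O7-C9 has covered 16% of the way to its product bond order. On average the two forming bonds stand at 19% of their change in bond order.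

The blind forecast that the transition state would be early holds: the transition state is early.

Is charge passing between the partners at that point? The calculation assigns a net charge of 0.00 e on partner A at the transition state and a net charge of 0.00 e on partner B at the transition state. Which pair of frontier orbitals lies closer? The gap from the HOMO of partner B to the LUMO of partner A at B3LYP-D3(BJ)/def2-SVP, 6.2 eV, is smaller than the gap from the HOMO of partner A to the LUMO of partner B at B3LYP-D3(BJ)/def2-SVP, 7.7 eV.

Now for the energies, and first the ground rules: here the level is ωB97M-V/def2-TZVP//B3LYP-D3(BJ)/def2-SVP in the gas phase, energies are told in electronic energy and a barrier is measured from the separated molecules, save where something else is named. The whole step carries a reaction energy of -85.9 kcal/mol between the separate, relaxed molecules of the two sides, in electronic energy at ωB97M-V/def2-TZVP//B3LYP-D3(BJ)/def2-SVP in the gas phase.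

What does the climb cost, and who pays? The 16.7 kcal/mol of electronic energy to distort partner A, the 4.6 kcal/mol of electronic energy to distort partner B and the electronic interaction energy of -11.1 kcal/mol between them add up to the barrier of 10.2 kcal/mol in electronic energy above the separated molecules at B3LYP-D3(BJ)/def2-SVP in the gas phase.

How does that figure move from one method to the next? Level after level on the same structures (the saddle point and the minima on both sides, from B3LYP-D3(BJ)/def2-SVP), the barrier in electronic energy above the separated molecules in the gas phase reads 10.2 kcal/mol at B3LYP-D3(BJ)/def2-SVP, 12.9 kcal/mol at B3LYP/6-31G(d), 8.2 kcal/mol at B3LYP-D3(BJ)/6-31G(d), 12.2 kcal/mol at B3LYP-D3(BJ)/def2-TZVP and 14.3 kcal/mol at ωB97M-V/def2-TZVP.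

The blind forecast of 12.0 kcal/mol for the barrier in electronic energy above the separated molecules at ωB97M-V/def2-TZVP//B3LYP-D3(BJ)/def2-SVP in the gas phase proved 2.3 kcal/mol too low.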